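`F[C:2]1=[CH:8][C@@H:3](c2ccccc2)[N:9]=[N:1][CH2:6]1>>F[C:2](/[CH:8]=[CH:3]/c1ccccc1)=[CH2:6].[N:9]#[N:1]`

`COC(=O)O[C:2]1=[CH:8][C@H:3](c2ccccc2)[N:9]=[N:1][CH2:6]1>>COC(=O)O[C:2](/[CH:8]=[CH:3]/c1ccccc1)=[CH2:6].[N:9]#[N:1]`

As drawn, from left to right, either reaction is a retro-Diels-Alder loss of dinitrogen from a 3,6-dihydropyridazine to a diene.

The fluoro member and the methoxycarbonyloxy member start from the same kind of six-membered ring, with two adjacent nitrogen atoms and one carbon-carbon double bond. Going round it, the atoms are C2, C8, C3, N9, N1 and C6, and C6 is bonded back to C2. In both molecules C8-C2 is the ring's carbon-carbon double bond and N1-N9 is the nitrogen-nitrogen double bond. C3 carries a phenyl group and a hydrogen, and C6 is a methylene carbon. The bonds that break are C3-N9 and C6-N1, and no bond forms between atoms that start out unbonded. The bonds that remain change as drawn: C8-C2 drops to a single bond, C3-C8 rises to a double bond, C2-C6 rises to a double bond, and N1-N9 becomes a triple bond. One group differs. The fluoro member has a fluorine atom on C2. The methoxycarbonyloxy member has an oxygen on C2, and that oxygen carries a carbonyl carbon with a methoxy group on it. C2 keeps all three of its neighbours and loses no bond to any of them. It stands next to C6, which loses its bond to N1. The products are dinitrogen, made of N1 and N9, and an open-chain diene. That diene has its methylene end at C6, the varied group on C2, and the phenyl group on C3 at the other end, with the C3-C8 double bond drawn trans.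

The barriers are given in electronic energy, all of them at B3LYP-D3(BJ)/def2-SVP; for either member a barrier is the height above the reactant at its lowest located minimum; gaps of 1.0 kcal/mol or less are left uncalled; the energies in both media rest on the geometries optimised in the gas phase. In the gas phase the barrier is 7.2 kcal/mol for the fluoro member and 8.6 kcal/mol for the methoxycarbonyloxy member; the fluoro member's is the lower by 1.4 kcal/mol. In a conductor-like polarizable continuum model of acetonitrile one finds a barrier of 7.5 kcal/mol for the fluoro member and of 8.9 kcal/mol for the methoxycarbonyloxy member; the gap is 1.4 kcal/mol, and the lower barrier is the fluoro member's. The change from the gas phase to the conductor-like model of acetonitrile moves the fluoro member's barrier by +0.3 kcal/mol and the methoxycarbonyloxy member's by +0.3 kcal/mol: taken as the methoxycarbonyloxy member's barrier less the fluoro member's, the gap is +1.4 kcal/mol before the change and after, the same to the tenth. Across 315 counted pairs of 253 reactions in this class, a barrier's move has a median size of 1.9 kcal/mol, a gap's move one of 0.4 kcal/mol, and eight of ten gaps move by no more than 0.8 kcal/mol; among the 144 pairs with a called gap in the gas phase the order is the same in the conductor-like model of acetonitrile for 124, the other way round for 1 and too close to call for 19; this pair is among those counted. As for a further pair of this class, the gap in the conductor-like model of acetonitrile is estimated as the gap in the gas phase, plus or minus 0.8 kcal/mol in eight cases of ten; the barriers themselves move at least twice as far: 1.9 kcal/mol in the median against 0.4 kcal/mol; how true the continuum model is lies outside these numbers. With 0.0 kcal/mol, the move of this pair's gap lies within the allowance of 0.8 kcal/mol; the order of the two holds, with the fluoro member the lower in the gas phase as in the conductor-like model of acetonitrile.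

How often such an estimate holds was counted on some computed cases of the class; for further cases it may hold less often.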